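Six atoms make up the ring in which the bonds change at the saddle point of this step: `CS(=O)(=O)[C:9]([CH:4]=[CH2:2])=[CH2:5].CC/[CH:6]=[N:3]/C>>CC[C@@H:6]1[CH2:2][CH:4]=[C:9](S(C)(=O)=O)[CH2:5][N:3]1C`. Going round that ring, they are C2, C4, C9, C5, N3 and C6, and the saddle point is exo.

As drawn, from left to right, this step is a hetero-Diels-Alder reaction of a diene with a heterodienophile.

What has to change inside the ring? The drawn structures say it. C2-C6 forms and C5-N3 forms. C4-C9 rises to a double bond. C2-C4 drops to a single bond, C9-C5 drops to a single bond, and C6-N3 drops to a single bond. The methylsulfonyl group stands on C9, the ethyl group on C6 and a methyl group on N3. In the product these atoms belong to a ring of six, with the double bond between C4 and C9.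

The saddle point and the minima on both sides were optimised at B3LYP-D3(BJ)/def2-SVP. Every other level named below is a single point on those structures. How high is the barrier, and by how much does that number differ from one level to the next?

Unless something else is named, barriers are counted from the separated molecules and given in electronic energy, in the gas phase, at B3LYP-D3(BJ)/def2-SVP. This step has a barrier of 6.7 kcal/mol above the separated molecules, in electronic energy at B3LYP-D3(BJ)/def2-SVP in the gas phase. The step comes with a reaction energy of -35.9 kcal/mol between the separate, relaxed molecules of the two sides, in electronic energy at B3LYP-D3(BJ)/def2-SVP in the gas phase.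

What does B3LYP-D3(BJ)/6-31G(d) give on the same structures? On those geometries the calculation yields a barrier of 8.6 kcal/mol above the separated molecules, in electronic energy at B3LYP-D3(BJ)/6-31G(d)//B3LYP-D3(BJ)/def2-SVP in the gas phase. For the whole step it yields a reaction energy of -35.0 kcal/mol between the separate, relaxed molecules of the two sides, in electronic energy at B3LYP-D3(BJ)/6-31G(d)//B3LYP-D3(BJ)/def2-SVP in the gas phase. With B3LYP-D3(BJ)/def2-SVP as the reference, B3LYP-D3(BJ)/6-31G(d)//B3LYP-D3(BJ)/def2-SVP gives a barrier, counted from the separated molecules, that is 1.9 kcal/mol higher, in electronic energy in the gas phase.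

Next comes a second functional, in two basis sets. What does M06-2X/6-311+G(d,p) give? Here the calculation returns a barrier of 10.0 kcal/mol above the separated molecules, in electronic energy at M06-2X/6-311+G(d,p)//B3LYP-D3(BJ)/def2-SVP in the gas phase. Between the two ends of the step lies a reaction energy of -37.3 kcal/mol between the separate, relaxed molecules of the two sides, in electronic energy at M06-2X/6-311+G(d,p)//B3LYP-D3(BJ)/def2-SVP in the gas phase. With B3LYP-D3(BJ)/def2-SVP as the reference, M06-2X/6-311+G(d,p)//B3LYP-D3(BJ)/def2-SVP gives a barrier, counted from the separated molecules, that is 3.3 kcal/mol higher, in electronic energy in the gas phase.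

And what of M06-2X/6-31G(d)? The same geometries return a barrier of 9.7 kcal/mol above the separated molecules, in electronic energy at M06-2X/6-31G(d)//B3LYP-D3(BJ)/def2-SVP in the gas phase. Between the ends of the step lies a reaction energy of -40.9 kcal/mol between the separate, relaxed molecules of the two sides, in electronic energy at M06-2X/6-31G(d)//B3LYP-D3(BJ)/def2-SVP in the gas phase. With B3LYP-D3(BJ)/def2-SVP as the reference, M06-2X/6-31G(d)//B3LYP-D3(BJ)/def2-SVP gives a barrier, counted from the separated molecules, that is 3.0 kcal/mol higher, in electronic energy in the gas phase.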